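Student: How high is the barrier of this step, and how far does the number differ from one level of theory to another?

Tutor: Start with the drawing, `c1ccc(-[c:7]2[cH:4][cH:8]o[cH:9]2)cc1.FC(F)(F)[CH:2]=[O:5]>>FC(F)(F)[C@H:2]1[C@@H:9]2O[C@@H:8]([CH:4]=[C:7]2c2ccccc2)[O:5]1`. In the five-membered ring of the left-hand molecule, C9 and C8 are the two carbons bonded to the ring oxygen. C9 stands next to C7, which carries the phenyl group, and C8 stands next to C4, which carries only a hydrogen. The partner has a carbon-oxygen double bond, C2-O5, and C2 carries the trifluoromethyl group and a hydrogen. Comparing the two sides of the arrow, two bonds form: C9-C2 and C8-O5. C2-O5 drops to a single bond, and C7-C4 rises to a double bond. The step drawn here, read from left to right, is a hetero-Diels-Alder reaction of a diene with a heterodienophile.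

The structures come from one optimisation: the saddle point and the minima on both sides were found at B3LYP-D3(BJ)/def2-SVP. At the saddle point the reacting atoms form a ring of six atoms, and the arrangement is endo. Every other level here is a single point on those geometries. That leaves three questions. How high is the barrier at the level of the optimisation? What do the other levels give on the same structures? And how large is each shift against that starting value?

A word on the convention: unless something else is named, an energy here is an electronic energy at B3LYP-D3(BJ)/def2-SVP in the gas phase and a barrier is counted from the separated molecules. The optimised saddle point gives a barrier that comes to 10.1 kcal/mol above the separated molecules, in electronic energy at B3LYP-D3(BJ)/def2-SVP in the gas phase. Now take the single point that changes the basis set, which yields a barrier that comes to 14.9 kcal/mol above the separated molecules, in electronic energy at B3LYP-D3(BJ)/def2-TZVP//B3LYP-D3(BJ)/def2-SVP in the gas phase. Then comes the single point with another functional and another basis set, and here the step shows a barrier that comes to 10.3 kcal/mol above the separated molecules, in electronic energy at M06-2X/6-31G(d)//B3LYP-D3(BJ)/def2-SVP in the gas phase.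

What about the two ends of the step, the product against the two starting molecules? The optimisation level gives a -5.0 kcal/mol reaction energy between the separate, relaxed molecules of the two sides, in electronic energy at B3LYP-D3(BJ)/def2-SVP in the gas phase. The first single point yields a 1.1 kcal/mol reaction energy between the separate, relaxed molecules of the two sides, in electronic energy at B3LYP-D3(BJ)/def2-TZVP//B3LYP-D3(BJ)/def2-SVP in the gas phase. The second single point yields a -12.1 kcal/mol reaction energy between the separate, relaxed molecules of the two sides, in electronic energy at M06-2X/6-31G(d)//B3LYP-D3(BJ)/def2-SVP in the gas phase.

Now back to the barrier and to the shifts, in the same order of levels. For the first single point, going from B3LYP-D3(BJ)/def2-SVP to B3LYP-D3(BJ)/def2-TZVP//B3LYP-D3(BJ)/def2-SVP, in electronic energy in the gas phase, raises the barrier, counted from the separated molecules, by 4.8 kcal/mol. For the second single point, going from B3LYP-D3(BJ)/def2-SVP to M06-2X/6-31G(d)//B3LYP-D3(BJ)/def2-SVP, in electronic energy in the gas phase, moves the barrier, counted from the separated molecules, by 0.2 kcal/mol: the two values count as about the same. Outside that comparison, ωB97M-V/def2-TZVP, which benchmarks usually find more accurate, gives this step a reaction energy of -7.5 kcal/mol on the same geometries. In electronic energy the step is therefore downhill, not uphill.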